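How high is the barrier when this nitrile oxide adds across the carbon-carbon double bond of this enol ester?

Let us take it from the drawing, group by group: `FC(F)(F)[C:7]#[N+:8][O-:4].CC(=O)O[CH:1]=[C:5](C)C>>CC(=O)O[C@@H:1]1[O:4][N:8]=[C:7](C(F)(F)F)[C:5]1(C)C`. On the left stands a chain of three atoms, C7, N8 and O4, with a triple bond between C7 and N8 and a single bond between N8 and O4. C7 carries the trifluoromethyl group. N8 bears a formal positive charge, and O4, at the end of the chain, bears a formal negative one. The second molecule holds its double bond between C1 and C5. C1 carries one hydrogen and an acetoxy group, joined through its single-bonded oxygen. C5 carries two methyl groups and no hydrogen.

Now read across to the right-hand side and list what changes. C7-C5 forms, and O4-C1 forms, in the same step. C7-N8 drops to a double bond. C5-C1 drops to a single bond. The formal charges on N8 and O4 are gone from the product as drawn.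

Walk round the product and you pass C1, O4, N8, C7 and C5, then arrive at C1 again. Each end of the chain has therefore found one carbon of the old double bond: C7 is joined to the carbon with the two methyl groups, and O4 to the carbon with the acetoxy group. The trifluoromethyl group stays on C7. C5 now has four carbon neighbours, and C1 has four different groups around it, drawn as one configuration. At the saddle point, the reacting atoms form a ring of five atoms. The height of that saddle point is a matter for the calculation.

Energies are electronic, at B3LYP-D3(BJ)/def2-SVP; the barrier is counted from the complex of the two partners; each number in a solvent rests on single points at the gas-phase geometries and is set against the gas phase; 0.5 kcal/mol or less counts as about the same. For this step the calculation gives a barrier of 16.4 kcal/mol in the gas phase. For acetonitrile, the conductor-like model lowers the barrier by 0.5 kcal/mol; SMD lowers it by 0.3 kcal/mol: both count as about the same as in the gas phase. For toluene, the conductor-like model lowers the barrier by 0.2 kcal/mol; SMD raises it by 0.2 kcal/mol: both count as about the same as in the gas phase. Acetonitrile and toluene leave the barrier about where the other does, 0.3 kcal/mol apart, both in the conductor-like model. Charges are IAO charges. The labelled atoms are C7, N8 and O4 of the chain and C1 and C5 of the double bond as drawn, and at them C7-C5 and O4-C1 form, C7-N8 drops to a double bond and C5-C1 drops to a single bond. Signs aside, the labelled atoms bear about as much charge at the transition state as at the reactant end of the path. Of every 100 steps computed alike whose labelled atoms bear about as much charge, signs aside, at the transition state, acetonitrile in the conductor-like model lowers the barrier in 51, leaves it about the same in 33 and raises it in 16: this step is one of the 33 with about the same barrier; in SMD acetonitrile leaves this step's barrier about the same.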